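Where along its path does the saddle point of the step `C[C@@:7]12[C@H](C=O)[C@@H](C(F)(F)F)[C@@H:1]([CH:2]=[N:9]1)[N:6]=[N:4]2>>C[C:7]1=[N:9][CH:2]=[CH:1][C@H](C(F)(F)F)[C@H]1C=O.[N:6]#[N:4]` lie, and how does that place stand among the steps of its class?

Two bonds have to be broken, C7-N4 and N6-C1, and no bond has to be made between atoms that were apart. The reactant `C[C@@:7]12[C@H](C=O)[C@@H](C(F)(F)F)[C@@H:1]([CH:2]=[N:9]1)[N:6]=[N:4]2` is a bicyclic skeleton with C7 and C1 as its two bridgeheads. Three bridges of two atoms each join these bridgeheads: N4 and N6, linked by a double bond; N9 and C2, also linked by a double bond; and two saturated ring carbons. The products are `CC1=NC=C[C@H](C(F)(F)F)[C@H]1C=O`, a six-membered ring with one ring nitrogen, and dinitrogen, `N#N`.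

As drawn, from left to right, this step is a retro-Diels-Alder loss of dinitrogen from the bicyclic adduct of an azine and an alkene.

The labels show what leaves and what stays. C7-N4 breaks at one bridgehead and N6-C1 breaks at the other, and N4 and N6 depart as one molecule, in which N4-N6 rises to a triple bond. The ring that stays has six atoms: C7, N9, C2, C1 and the two saturated carbons. Within this ring C7-N9 rises to a double bond, C1-C2 rises to a double bond, and C2-N9 drops to a single bond. The two double bonds of the product thus stand on either side of C2-N9.

Now the groups at and next to the reacting atoms. C7 bears a methyl group and no hydrogen, whereas C1 bears one hydrogen, so the two bridgeheads differ as drawn. Both are stereocentres in the reactant, and neither is one in the ring product. C2 bears one hydrogen, and N9, N4 and N6 bear no group at all. The saturated carbon bonded to C7 bears a formyl group and one hydrogen. The saturated carbon bonded to C1 bears a trifluoromethyl group and one hydrogen. These two carbons are bonded to each other, and they keep their groups in the product. The formyl group therefore stands one atom away from C7, and the trifluoromethyl group one atom away from C1.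

How far a bond has come means the share that it has made of its change in Wiberg bond order between the path's two ends; energies are electronic, at B3LYP-D3(BJ)/def2-SVP, in the gas phase, counted from the minimum at the reactant end of the path. This step's barrier is 6.6 kcal/mol and its reaction energy -35.0 kcal/mol. The saddle point in numbers: C7-N4 1.81 Å (bond order 0.57) and N6-C1 1.83 Å (bond order 0.58). At the saddle point the two breaking bonds have come 38% of their way on the mean; its class, 376 steps computed alike, has a median of 39%, with eight of ten from 36% to 42%: this step lies inside that span. These steps split at their median reaction energy, -35.3 kcal/mol: the more downhill half has its saddle points at a median of 38%, the other half at 39%: within a point of each other: in this class the two halves do not part; this step is of the less downhill half. Beside two other classes computed alike, from the most downhill on, each with its median reaction energy and the median of how far the bonds have come at its saddle points: this step's class, 376 steps: -35.3 kcal/mol, 39%; a 1,3-dipolar cycloaddition of a diazo compound to a carbonyl group, 71 steps: -10.6 kcal/mol, 42%; a 1,5-shift of a silyl group between the two oxygens of a silyl enol ether of a 1,3-dicarbonyl compound, 49 steps: +0.7 kcal/mol, 50%. On a next step of this step's class allow for 3 points to either side of the class's median: eight of ten or more of its steps lie within that.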